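Bonds to make and break, by atom label, start from this drawing: `Cl[C:6]#[N+:4][O-:7].CO[C@H](C)[CH:8]=[O:2]>>CO[C@H](C)[C@@H:8]1[O:7][N:4]=[C:6](Cl)[O:2]1`.

As drawn, from left to right, this step is a 1,3-dipolar cycloaddition of a nitrile oxide to a carbonyl group.

C6-O2 and O7-C8 are the two bonds that form, and no bond breaks outright. C6-N4 is a triple bond in the nitrile oxide and drops to a double bond in the product. O2-C8 is the double bond of the aldehyde and drops to a single bond. The nitrile oxide is a short chain: chlorine on C6, C6 on N4, N4 on O7, with a formal plus charge on N4 and a formal minus charge on O7. The product carries no formal charges. In the aldehyde, C8 bears O2, one hydrogen and a carbon with a methoxy group, a methyl group and a hydrogen; that carbon is a drawn stereocentre. The product is a five-membered ring of C8, O7, N4, C6 and O2. C8 is a new stereocentre there, drawn with one defined configuration.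

Every structure stays as optimised in the gas phase; a solvent model changes the energy alone; the level is B3LYP-D3(BJ)/def2-SVP throughout, and the kind of energy is electronic; the zero of every barrier is the separated molecules. This step has a barrier of 6.4 kcal/mol in the gas phase and one of 8.0 kcal/mol in a conductor-like polarizable continuum model of toluene; that makes a shift of +1.6 kcal/mol. Taking the 72 counted steps of the class together, this change of medium moves the barrier by +1.5 kcal/mol in the median; +1.2 kcal/mol to +1.9 kcal/mol covers eight of ten steps; this step is one of the counted; it lies within that span. Where a further step of this class comes in, add 1.5 kcal/mol to the value in the gas phase, and the result estimates that step's barrier in the conductor-like model of toluene, the margin being 0.4 kcal/mol, the farthest that the span runs from its median; no error of a continuum model is in that margin, only the spread of the shift. Carried out on this step, the rule gives 6.4 kcal/mol plus 1.5 kcal/mol, that is 7.9 kcal/mol; computed in the conductor-like model of toluene, the barrier is 8.0 kcal/mol, a distance of 0.1 kcal/mol, inside the margin; without the 1.5 kcal/mol of the rule the gap is 1.6 kcal/mol.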